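What sits on the reacting atoms? The drawing has to answer that first: `O=[c:4]1[o:9][n:5][c:2](-[c:6]2ccc(-c3ccc(Cl)cc3)s2)[o:1]1>>O=[C:4]=[O:9].Clc1ccc(-c2cc[c:6]([N:5]=[C:2]=[O:1])s2)cc1`. The heterocycle is a five-membered ring. C2 carries a thiophene ring through C6, and that ring bears a chlorophenyl group. C2 is also bound to N5 and O1. C4 stands between O1 and O9 and bears a further oxygen outside the ring. N5 is bound to O9. Which bonds must change? C6-N5 forms; C6-C2, N5-O9 and C4-O1 break. The step drawn here, read from left to right, is a loss of carbon dioxide from a dioxazolone to an isocyanate (the Lossen type).

What should one expect from the drawing alone? The forecaster thought the step should run strongly downhill, with two stable molecules and their strong double bonds as the payoff. The forecaster expected the barrier to come from stretching the nitrogen-oxygen bond and the ring carbon-oxygen bond. It reasoned that the thienyl ring would push electrons toward the nitrogen as that bond lengthened, and that the barrier should stay within thermal reach.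

What has to be fixed before a barrier means anything? Unless something else is named, an energy here is an electronic energy at ωB97M-V/def2-TZVP on geometries from B3LYP-D3(BJ)/def2-SVP in the gas phase and a barrier is counted from the reactant at its lowest located minimum. The climb to the saddle point is a 44.2 kcal/mol barrier at ωB97M-V/def2-TZVP//B3LYP-D3(BJ)/def2-SVP in the gas phase, in electronic energy, above the reactant at its lowest located minimum. The blind forecast of 31.0 kcal/mol for the barrier in electronic energy above the reactant at its lowest located minimum at ωB97M-V/def2-TZVP//B3LYP-D3(BJ)/def2-SVP in the gas phase turned out 13.2 kcal/mol too low.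

Is that the only kind of energy worth asking about? Zero-point energy is the first thing to check. The next count comes to a 41.2 kcal/mol barrier at ωB97M-V/def2-TZVP//B3LYP-D3(BJ)/def2-SVP in the gas phase, in electronic energy with zero-point energy, above the reactant at its lowest located minimum. The enthalpy of activation is the heat taken up in going from the reactant to the transition state at constant pressure. For this step the climb comes to a 41.9 kcal/mol barrier at ωB97M-V/def2-TZVP//B3LYP-D3(BJ)/def2-SVP in the gas phase, in enthalpy, above the reactant at its lowest located minimum. And free energy? The calculation has a 40.3 kcal/mol barrier at ωB97M-V/def2-TZVP//B3LYP-D3(BJ)/def2-SVP in the gas phase, in free energy (harmonic, 1 atm), above the reactant at its lowest located minimum. The low modes need their own check, and their treatment brings a 40.5 kcal/mol barrier at ωB97M-V/def2-TZVP//B3LYP-D3(BJ)/def2-SVP in the gas phase, in free energy (low modes after Grimme, 1 atm), above the reactant at its lowest located minimum. Does the choice of standard state change the count? The other standard state brings a 40.3 kcal/mol barrier at ωB97M-V/def2-TZVP//B3LYP-D3(BJ)/def2-SVP in the gas phase, in free energy (harmonic, 1 M), above the reactant at its lowest located minimum. With the low modes treated as before, the climb comes to a 40.5 kcal/mol barrier at ωB97M-V/def2-TZVP//B3LYP-D3(BJ)/def2-SVP in the gas phase, in free energy (low modes after Grimme, 1 M), above the reactant at its lowest located minimum.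

From where does the count start? The path's own reactant end offers a second zero. Counted from there, the step needs a 43.4 kcal/mol barrier at ωB97M-V/def2-TZVP//B3LYP-D3(BJ)/def2-SVP in the gas phase, in electronic energy, above the minimum at the reactant end of the path.

Where does the step lead? The calculation finds a -38.8 kcal/mol reaction energy at ωB97M-V/def2-TZVP//B3LYP-D3(BJ)/def2-SVP in the gas phase, in electronic energy, between the minima at the two ends of the path. The path shows a -43.9 kcal/mol reaction energy at B3LYP-D3(BJ)/def2-SVP in the gas phase, in electronic energy, between the minima at the two ends of the path. The step has a -35.6 kcal/mol reaction energy at ωB97M-V/def2-TZVP//B3LYP-D3(BJ)/def2-SVP in the gas phase, in electronic energy, between the separate, relaxed molecules of the two sides. The blind forecast of -66.0 kcal/mol for the reaction energy in electronic energy between the separate, relaxed molecules of the two sides at ωB97M-V/def2-TZVP//B3LYP-D3(BJ)/def2-SVP in the gas phase turned out 30.4 kcal/mol too low.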